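`COC(=O)[C:9]1=[C:2](C(OC)OC)[C@@H:4]2O[C@H:6]1[CH:7]=[CH:5]2`

The bonds that have to break are C4-C5 and C6-C7, and both stand in the reactant on the left of this reaction: `COC(=O)[C:9]1=[C:2](C(OC)OC)[C@@H:4]2O[C@H:6]1[CH:7]=[CH:5]2>>COC(=O)[c:9]1[c:2](C(OC)OC)[cH:4]o[cH:6]1.[CH:5]#[CH:7]`. As drawn, from left to right, this step is a retro-Diels-Alder loss of an alkyne from a 7-oxanorbornadiene to a furan. Start with the reactant as drawn. It is a bicycle with two bridgehead carbons, C4 and C6, each carrying one hydrogen. Three bridges join them. One is a single oxygen atom. One is the two-carbon unit C5 and C7, joined by a double bond, with one hydrogen on each carbon and nothing else. The third is the two-carbon unit C2 and C9, also joined by a double bond, and it holds both substituents of the molecule. C9 bears a methyl ester, attached through its carbonyl carbon. C2 bears a dimethyl acetal, a carbon with one hydrogen and two methoxy groups. Read around C4, C2, C9, C6 and the oxygen and you have a five-membered ring, and this is the ring that stays. Read around C4, C5, C7, C6 and the oxygen and you have a second five-membered ring, and this one is opened. Breaking C4-C5 and C6-C7 cuts out the unit of C5 and C7 as a separate molecule, and C7-C5 rises to a triple bond, which gives acetylene. In the ring that stays, C4-C2 rises to a double bond, C9-C6 rises to a double bond, and C2-C9 drops to a single bond. The new ring is a furan with the ester and the acetal on neighbouring carbons, and with a hydrogen on each carbon next to the oxygen. Counted from the reactant at its lowest located minimum; in this class one molecule passes through the saddle point; all at B3LYP-D3(BJ)/def2-SVP in the gas phase, the geometries and harmonic frequencies too. Added here is the change in zero-point energy, the energy that a molecule's vibrations keep even at absolute zero. A correction of -3.4 kcal/mol leads from 38.3 kcal/mol in electronic energy to 34.9 kcal/mol with zero-point energy. 196 reactions counted for the class: a median correction of -2.9 kcal/mol, four in five between -3.4 kcal/mol and -2.3 kcal/mol. Among these reactions a correction of -2.9 kcal/mol brought the electronic barrier to the one with zero-point energy, within a margin of 0.6 kcal/mol, in at least four cases in five. For this reaction the median correction gives 35.4 kcal/mol, the computed barrier 34.9 kcal/mol: a gap of 0.5 kcal/mol, inside the margin.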